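Let us begin with what the forecaster had on the board: the structures, the bonds that change, the level and the medium. It had no number of the calculation. We draw the same thing for ourselves: `c1cccc(F)c1Cn1c(cc(n1)-c1n[c:3](c(cn1)F)[O-:6])C#N.[CH3:1][Br:7]>>c1cc(F)c(cc1)Cn1c(C#N)cc(n1)-c1ncc(F)[c:3](n1)[O:6][CH3:1].[Br-:7]`. In kind, the step is a displacement of halide from an alkyl halide by an aryloxide.

We read the drawing from left to right. The substrate holds a pyrimidine ring joined to a pyrazole ring. The pyrimidine bears a fluorine, and the pyrazole bears the cyano group and a fluorobenzyl group on nitrogen. O6 stands on C3 and carries the negative charge. The bromomethane offers C1, bonded to Br7. As drawn, O6-C1 forms and C1-Br7 breaks.

Now we follow the forecaster's thinking, starting with the barrier. The forecaster reasoned that this oxide would be a far weaker nucleophile than a simple alkoxide. It reasoned that the charge on O6 would spread through C3 into the ring nitrogens. The forecaster expected the ring fluorine, the pyrazole and the cyano group to drain that charge further. It judged that so large an anion would gain relatively little from the new bond. The forecaster expected the electronic energy of the saddle point to lie above the isolated molecules. It reasoned that joining two species into one would add a further cost in free energy. The forecaster concluded that these two costs would make up its barrier.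

The forecaster thought bromide an excellent leaving group. It reasoned that a poor nucleophile would need C1-Br7 stretched substantially before O6 could bind effectively. It expected O6-C1 in the transition state to be much longer than in the finished ether.

Let us turn to the calculation. The origin of energies and geometries is the neural network potential OrbMol v2. Gas-phase free energy (low modes after Grimme, at 298 K and 1 atm) is meant, measured from the isolated molecules, if nothing else is said. The calculation yields a barrier that comes to 17.3 kcal/mol. The blind forecast of 13.0 kcal/mol for the barrier lies 4.3 kcal/mol under the calculated value. We also note a 5.5 kcal/mol reaction energy between the isolated, relaxed molecules of the two sides. The path was followed from one starting conformer.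

The charges and the Wiberg bond orders are those of GFN2-xTB. On our board the three bonds stand as O6-C1 with a bond order of 0.33 at the saddle point, C1-Br7 with a bond order of 0.57 and C3-O6 with a bond order of 1.42. The substrate has given up charge at the transition state, and the bromomethane has taken up charge at the saddle point.

Now the lengths, beginning with the bond that breaks. The computation returns C1-Br7 at 1.96 Å at the path's start and C1-Br7 at 2.40 Å in the transition structure. The guess of 2.33 Å for C1-Br7 is 0.07 Å shorter than the calculated value. For the bond that forms, the optimised structures have O6-C1 of length 1.45 Å at the end of the path and O6-C1 at 2.00 Å at the transition state. The guess of 2.00 Å for O6-C1 is exactly the calculated value. The potential imitates ωB97M-V with def2-TZVPD. In a polar solvent, which stabilises the halide ion, such an alkylation as a rule runs downhill; the uphill reaction energy holds for the gas phase.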